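`[CH3:1][OH:7].COC(=O)C[N:5]=[CH2:2]`

Student: How high is the barrier for this hydrogen transfer, and how far does that number differ from one level of theory to the next?

Tutor: Begin with the groups on the reacting atoms. In the alcohol, C1 carries three hydrogens, one of them H1, and its fourth bond goes to O7, which carries H7. In the imine, C2 is a plain methylene end, double-bonded to N5, and N5 carries a methylene group that leads on to the methyl ester group. Nothing but hydrogens sits on C2, and the ester group stands one carbon away from N5.

With its labels, the step reads `[CH3:1][OH:7].COC(=O)C[N:5]=[CH2:2]>>[CH2:1]=[O:7].COC(=O)C[NH:5][CH3:2]`. Compare the two sides atom by atom. H1 has moved from C1 to C2, and H7 has moved from O7 to N5. So two bonds form, H1-C2 and H7-N5, and two break, H1-C1 and O7-H7. C1-O7 rises to a double bond, and C2-N5 drops to a single bond. The products are `C=O` and `CNCC(=O)OC`.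

As drawn, from left to right, this step is an uncatalysed transfer of two hydrogens from an alcohol to an imine.

The saddle point and the minima on both sides were optimised at B3LYP-D3(BJ)/def2-SVP, in the gas phase. Every other level below is a single point on those geometries. Two questions are open. How high is the barrier at each level, and what does each level give for the reaction energy?

What follows is electronic energy at B3LYP-D3(BJ)/def2-SVP in the gas phase wherever nothing else is named, with each barrier counted from the separated molecules. The calculation assigns this step a barrier of 15.2 kcal/mol in electronic energy above the separated molecules at B3LYP-D3(BJ)/def2-SVP in the gas phase. Between the two sides stands a reaction energy in electronic energy between the separate, relaxed molecules of the two sides at B3LYP-D3(BJ)/def2-SVP in the gas phase that comes to -8.3 kcal/mol.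

Now keep the functional and exchange the basis set. The first exchange brings a barrier of 18.1 kcal/mol in electronic energy above the separated molecules at B3LYP-D3(BJ)/6-31G(d)//B3LYP-D3(BJ)/def2-SVP in the gas phase. Its counterpart for the two sides is a reaction energy in electronic energy between the separate, relaxed molecules of the two sides at B3LYP-D3(BJ)/6-31G(d)//B3LYP-D3(BJ)/def2-SVP in the gas phase that comes to -8.6 kcal/mol. In terms of the shift, going from B3LYP-D3(BJ)/def2-SVP to B3LYP-D3(BJ)/6-31G(d)//B3LYP-D3(BJ)/def2-SVP, in electronic energy in the gas phase, raises the barrier, counted from the separated molecules, by 2.9 kcal/mol.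

A second exchange of basis set brings a barrier of 22.5 kcal/mol in electronic energy above the separated molecules at B3LYP-D3(BJ)/def2-TZVP//B3LYP-D3(BJ)/def2-SVP in the gas phase. For the two sides, this single point has a reaction energy in electronic energy between the separate, relaxed molecules of the two sides at B3LYP-D3(BJ)/def2-TZVP//B3LYP-D3(BJ)/def2-SVP in the gas phase that comes to -5.7 kcal/mol. Set against the starting level, going from B3LYP-D3(BJ)/def2-SVP to B3LYP-D3(BJ)/def2-TZVP//B3LYP-D3(BJ)/def2-SVP, in electronic energy in the gas phase, raises the barrier, counted from the separated molecules, by 7.2 kcal/mol.

Then turn to the functional, with the basis set of the geometry's own level kept. This single point comes out with a barrier of 20.2 kcal/mol in electronic energy above the separated molecules at ωB97X-D/def2-SVP//B3LYP-D3(BJ)/def2-SVP in the gas phase. The two sides are separated by a reaction energy in electronic energy between the separate, relaxed molecules of the two sides at ωB97X-D/def2-SVP//B3LYP-D3(BJ)/def2-SVP in the gas phase that comes to -9.4 kcal/mol. As a shift, going from B3LYP-D3(BJ)/def2-SVP to ωB97X-D/def2-SVP//B3LYP-D3(BJ)/def2-SVP, in electronic energy in the gas phase, raises the barrier, counted from the separated molecules, by 5.0 kcal/mol.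

The remaining level differs from the geometry's own in functional and in basis set alike. Its single point carries a barrier of 26.8 kcal/mol in electronic energy above the separated molecules at M06-2X/6-311+G(d,p)//B3LYP-D3(BJ)/def2-SVP in the gas phase. The two sides are separated by a reaction energy in electronic energy between the separate, relaxed molecules of the two sides at M06-2X/6-311+G(d,p)//B3LYP-D3(BJ)/def2-SVP in the gas phase that comes to -5.6 kcal/mol. As a shift, going from B3LYP-D3(BJ)/def2-SVP to M06-2X/6-311+G(d,p)//B3LYP-D3(BJ)/def2-SVP, in electronic energy in the gas phase, raises the barrier, counted from the separated molecules, by 11.5 kcal/mol.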